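In `CC(C)O/[C:8]([CH:3]=[CH2:9])=[CH:6]/[CH:7]=[C:4]=O>>CC(C)O[C:8]1=[CH:3][CH2:9][C:4](=O)[CH:7]=[CH:6]1`, the one bond to be made is C4-C9, and no pair of atoms bonded in the reactant is parted. As drawn, from left to right, this step is a six-electron ring closure of a dienylketene to a cyclohexa-2,4-dienone. The reactant is an open chain of six carbon atoms in a row, with a ketene unit at one end and a vinyl group at the other. C4 is the central carbon of the ketene unit and bears no hydrogen, while C9 is the terminal methylene carbon of the vinyl group. C8 is the one chain carbon with a substituent, an isopropoxy group attached through its oxygen, and it lies two bonds from C9 and three bonds from C4. The product is a six-membered carbocycle with a ketone group and two ring double bonds. On the product side, C4 is the carbonyl carbon of that ketone and C9 is a ring methylene carbon. The new bond C4-C9 closes the ring. C3-C9 drops to a single bond, C6-C8 drops to a single bond, and C4-C7 drops to a single bond. C8-C3 rises to a double bond, and C7-C6 rises to a double bond. Both reaction energies are differences between the reactant and the product, each at its lowest located minimum, product side less reactant side; everything here is at B3LYP-D3(BJ)/def2-SVP in the gas phase, the geometries and harmonic frequencies too; in this class one molecule becomes another. The correction of this step is +2.0 kcal/mol: its reaction energy is -27.0 kcal/mol in electronic energy and -25.0 kcal/mol with zero-point energy. Every vibration keeps some energy even at absolute zero, its zero-point energy; the number of molecules stays the same, so no free motion is traded for vibration: the correction comes from vibrations that have grown stiffer or softer. Across all classes, over 14,077 computed steps in which one molecule becomes another (none larger than 26 non-hydrogen atoms), the median of the corrections is 0.0 kcal/mol and four in five fall between -0.9 kcal/mol and +1.8 kcal/mol; a step of an unknown class can go by its electronic reaction energy alone, give or take 1.8 kcal/mol. Counting this class alone, 127 steps give a median correction of +1.8 kcal/mol, four in five between +1.6 kcal/mol and +2.3 kcal/mol; the step told here stands inside that range. Knowing the class sharpens the estimate: add 1.8 kcal/mol to the electronic reaction energy of a further step to reach the one with zero-point energy, margin 0.5 kcal/mol, that range's farthest reach from its median; the margins told here describe the correction's spread, not the reaction energy's accuracy. Here the rule by the count of molecules leaves -27.0 kcal/mol as it stands, and the calculation gives -25.0 kcal/mol: a gap of 2.0 kcal/mol, outside that rule's margin of 1.8 kcal/mol. With the class's median instead, -27.0 kcal/mol plus 1.8 kcal/mol makes -25.2 kcal/mol, 0.2 kcal/mol away from the computed -25.0 kcal/mol, inside the class's margin of 0.5 kcal/mol; on this step the class's rule is the closer of the two.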